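The forecaster thought first of a fragmentation in which a single molecule comes apart into three. The starting structure is `CCNC(O)O`, an ethyl group on nitrogen and, on the other side of that nitrogen, a carbon that bears two hydroxyl groups and one hydrogen. With labels the step reads `O[CH:9](O)[NH:6][CH2:2][CH3:5]>>O[C:9](O)=[NH:6].[CH2:5]=[CH2:2].[H][H]`. Three bonds break as drawn: C2-N6, C5-H5 on the methyl end, and C9-H9 on the dihydroxy carbon. One bond forms, H9-H5, and it joins the two released hydrogens into dihydrogen. Ethylene and the imine `N=C(O)O` are what remains.

The forecaster reasoned that H9 would leave C9 as the carbon-nitrogen double bond develops, and that H5 would leave C5 as the carbon-carbon double bond of ethylene develops. It reasoned that the two hydrogens would have to meet across a cyclic arrangement of the reacting atoms. The forecaster argued that the new bond between them should pay back little until both bonds from carbon to hydrogen are stretched a good way. The hydroxyl groups on C9 and the lone pair on nitrogen were expected to help somewhat, but the forecaster judged that nothing in the molecule would act as a true driving group. A barrier above that of ordinary pericyclic steps was therefore expected. For the geometry, the forecaster reasoned that both bonds from carbon to hydrogen should be clearly elongated at the saddle point, since the hydrogens would already have to be within bonding reach of each other. It thought that H9 would carry hydride character toward a proton-like H5, and that C9-H9 should therefore be stretched somewhat beyond C5-H5. With the bond from carbon to nitrogen partly broken and dihydrogen partly made, the forecaster expected a central transition state.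

Now the calculation. In the optimised saddle point the reacting atoms form a ring of six atoms, and the path has a single stage. The methyl hydrogen comes up for inspection at once: the reactant geometry has C5-H5 measuring 1.10 Å at the reactant end of the path, and the saddle point has C5-H5 measuring 1.46 Å at the transition state. On this distance, the forecast of 1.42 Å for C5-H5 was 0.04 Å too short, which counts as a hit. At the dihydroxy carbon the corresponding pair is C9-H9 measuring 1.11 Å at the reactant end of the path and C9-H9 measuring 1.54 Å at the transition state. The forecast of 1.52 Å for C9-H9 was 0.02 Å too short, which counts as a hit. The other two distances complete the ring: the saddle point shows C2-N6 measuring 2.12 Å and H9-H5 measuring 0.93 Å, the second of which may be set beside H9-H5 measuring 0.76 Å at the product end of the path.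

How high does this arrangement lie? A convention is needed here: energies are given in electronic energy at ωB97M-V/def2-TZVP//B3LYP-D3(BJ)/def2-SVP in the gas phase, unless something else is named, and a barrier is counted from the minimum at the reactant end of the path. The computed climb is a barrier in electronic energy above the minimum at the reactant end of the path at ωB97M-V/def2-TZVP//B3LYP-D3(BJ)/def2-SVP in the gas phase that comes to 91.8 kcal/mol. Regarding that height, the blind forecast of 86.0 kcal/mol for the barrier in electronic energy above the minimum at the reactant end of the path at ωB97M-V/def2-TZVP//B3LYP-D3(BJ)/def2-SVP in the gas phase was 5.8 kcal/mol too low. Across the whole step the calculation finds a 33.0 kcal/mol reaction energy in electronic energy between the minima at the two ends of the path at ωB97M-V/def2-TZVP//B3LYP-D3(BJ)/def2-SVP in the gas phase.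

What remains is the question of where along the change the saddle point stands, and lengths alone do not address it. For what comes next, by bond order is meant the Wiberg bond order in the IAO basis, by charge the IAO charge, at B3LYP-D3(BJ)/def2-SVP. Among the breaking bonds, C5-H5 stands at 60% of its change in bond order at the transition state, C2-N6 stands at 60% of its change in bond order, and C9-H9 stands at 63% of its change in bond order. For the forming bond, H9-H5 stands at 52% of its change in bond order. The two bonds that gain double-bond character appear with a C2-C5 bond order of 1.48 and a C9-N6 bond order of 1.46. In the mean, on average the four forming and breaking bonds stand at 59% of their change in bond order, and the analysis assigns a synchronicity of 0.96 at the transition state. As to the place of the saddle point, the blind forecast that the transition state would be central holds: the saddle point is central.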